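`COC(=O)C[N:7]=[N+:1]=[N-:8].CC[C:5](C)=[CH2:3]`

Five atoms make the ring in which the bonds change: N7, N1 and N8 on one side, C3 and C5 on the other. I write down the two molecules that bring them: `COC(=O)C[N:7]=[N+:1]=[N-:8]` and `CC[C:5](C)=[CH2:3]`. N7 carries the methylene that leads to the ester group. N1 stands in the middle of the nitrogen chain. N8 is the terminal nitrogen and carries nothing. C3 is the bare methylene end of the double bond. C5 carries a methyl and an ethyl group. The two ends of each molecule differ, so the ring can close in two ways.

I take the way named substituted carbon at terminal nitrogen. C5 meets N8 and C3 meets N7: `COC(=O)C[N:7]=[N+:1]=[N-:8].CC[C:5](C)=[CH2:3]>>CC[C@:5]1(C)[N:8]=[N:1][N:7](CC(=O)OC)[CH2:3]1`. N7-C3 and N8-C5 are the new bonds, and the product is `CC[C@@:5]1(C)[CH2:3][N:7](CC(=O)OC)[N:1]=[N:8]1`. Now the way named substituted carbon at substituted nitrogen. C5 meets N7 and C3 meets N8: `COC(=O)C[N:7]=[N+:1]=[N-:8].CC[C:5](C)=[CH2:3]>>CC[C@:5]1(C)[N:7](CC(=O)OC)[N:1]=[N:8][CH2:3]1`. N7-C5 and N8-C3 are the new bonds, and the product is `CC[C@@:5]1(C)[CH2:3][N:8]=[N:1][N:7]1CC(=O)OC`. In both products C3-C5 drops to a single bond, and N7-N1 drops to a single bond. Each product as drawn has a five-membered ring with N1 and N8 joined by a double bond. The difference lies in which ring carbon stands next to N7: C3 on one path, C5 on the other.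

That leaves me with questions. How long are the new bonds at each transition state? How high is each barrier? Does one path have the lower barrier by a margin worth naming? Where does the charge sit?

I fix the convention for the charges now: charges are IAO charges and bond orders are Wiberg bond orders in the IAO basis, at B3LYP-D3(BJ)/def2-SVP. I follow the terminal nitrogen path to its saddle point. N7-C3 at the transition state of the substituted carbon at terminal nitrogen path, 2.17 Å, and N8-C5, 2.18 Å, are about the same. Now I do the same for the other path. N8-C3 at the transition state of the substituted carbon at substituted nitrogen path, 2.13 Å, is shorter than N7-C5, 2.21 Å. Where do the two structures stand on the way to product? The transition state is early in both paths.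

Next I need heights. The level is ωB97M-V/def2-TZVP//B3LYP-D3(BJ)/def2-SVP in the gas phase, the energies are given in electronic energy and a barrier is counted from the separated molecules, unless something else is named. I set the two barriers side by side. The barrier in electronic energy above the separated molecules at ωB97M-V/def2-TZVP//B3LYP-D3(BJ)/def2-SVP in the gas phase on the substituted carbon at terminal nitrogen path, 20.7 kcal/mol, and that on the substituted carbon at substituted nitrogen path, 19.9 kcal/mol, are about the same. I write the gap down as it stands. The barrier in electronic energy above the separated molecules at ωB97M-V/def2-TZVP//B3LYP-D3(BJ)/def2-SVP in the gas phase of the substituted carbon at substituted nitrogen path and that of the substituted carbon at terminal nitrogen path lie 0.8 kcal/mol apart, which counts as about the same. Now the verdict on the fork. The substituted carbon at substituted nitrogen path and the substituted carbon at terminal nitrogen path lie too close to name a winner.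

I look inside the two transition states, one atom at a time. I start with N8, the end of the chain. The charge on N8 at the transition state of the substituted carbon at terminal nitrogen path, -0.17 e, and that at the transition state of the substituted carbon at substituted nitrogen path, -0.16 e, are about the same. Next comes N7, with the ester-bearing chain on it. The two transition states give -0.21 e on N7 at the transition state of the substituted carbon at terminal nitrogen path and -0.23 e on N7 at the transition state of the substituted carbon at substituted nitrogen path. Then the two carbons, C3 and C5, in one structure and in the other. One shows -0.26 e on C3 at the transition state of the substituted carbon at terminal nitrogen path and 0.03 e on C5. The other shows -0.31 e on C3 at the transition state of the substituted carbon at substituted nitrogen path and 0.08 e on C5.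

What about the products? The reaction energy in electronic energy between the separate, relaxed molecules of the two sides at ωB97M-V/def2-TZVP//B3LYP-D3(BJ)/def2-SVP in the gas phase on the substituted carbon at terminal nitrogen path, -34.0 kcal/mol, is lower than that on the substituted carbon at substituted nitrogen path, -31.1 kcal/mol. I close with the barriers once again, from the method that gave the geometries. The barrier in electronic energy above the separated molecules at B3LYP-D3(BJ)/def2-SVP in the gas phase on the substituted carbon at terminal nitrogen path, 13.9 kcal/mol, and that on the substituted carbon at substituted nitrogen path, 13.1 kcal/mol, are about the same.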